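Read from the left of `C[N+:1](C)([C@@H:7](c1ccccc1F)[CH:3]=[CH2:4])[O-:8]>>C[N:1](C)[O:8][CH2:4]/[CH:3]=[CH:7]/c1ccccc1F`, the reacting nitrogen N1 carries the formal positive charge and bears two methyl groups, the formally negative oxygen O8 and the carbon C7.

The step drawn here, read from left to right, is a [2,3]-Meisenheimer rearrangement of an allylic amine oxide.

C7 is a stereocentre as drawn: it bears one hydrogen, an ortho-fluorophenyl ring and a vinyl group made up of C3 and the methylene end C4. The C4-O8 bond forms and the C7-N1 bond breaks. C4-C3 drops to a single bond, and C3-C7 rises to a double bond. In the product, a neutral hydroxylamine derivative, O8 is bonded to N1 and to C4, and neither atom carries a formal charge. C4 is now a methylene group between O8 and C3. C7 has become an alkene carbon with one hydrogen and the ortho-fluorophenyl ring, and the stereocentre of the reactant is gone. The double bond is drawn trans, with C4 and the ring on opposite sides of C3-C7.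

No structure was relaxed in a solvent model: each such model acts on the gas-phase geometries as they are; all barriers rest on electronic energies from B3LYP-D3(BJ)/def2-SVP; barriers are heights above the reactant at its lowest located minimum.

From the gas phase to a conductor-like polarizable continuum model of toluene this step's barrier goes from 6.3 kcal/mol to 7.3 kcal/mol, and the shift is +1.0 kcal/mol.

With 45 steps of this class counted, a median shift of +2.4 kcal/mol is found, and a span of +1.0 kcal/mol to +3.2 kcal/mol for eight of ten; this step belongs to those counted and lies at the lower edge of that span.

Turning to a further step of this class, its barrier in the gas phase plus 2.4 kcal/mol stands for the one in the conductor-like model of toluene, the margin being 1.4 kcal/mol, the span's greatest distance from the median; the margin is on the shift alone, not on how true the continuum model is; the margin of this class is larger than half of its median shift (1.4 kcal/mol against 2.4 kcal/mol): in eight of ten counted steps the barrier shifts the same way, by +1.0 kcal/mol at one end and +3.2 kcal/mol at the other.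

On the present step 6.3 kcal/mol plus 2.4 kcal/mol comes out at 8.7 kcal/mol, beside 7.3 kcal/mol computed in the conductor-like model of toluene, and that leaves 1.4 kcal/mol, inside the margin; with nothing added the gap would be 1.0 kcal/mol: on this step the rule does worse than leaving the barrier as it is. On the same geometries the more reliable ωB97M-V/def2-TZVP gives this step a gas-phase barrier of 15.7 kcal/mol.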